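Student: When somebody quotes "the barrier" of this cycloaddition, which number do they mean?

Tutor: Let us begin with the two molecules as drawn. The diene `C/[CH:1]=[CH:3]\[CH:5]=[CH2:2]` carries a methyl group on C1, while its other end, C2, is a plain methylene. Between them lie C3 and C5. The alkene partner `O=C[CH:7]=[CH2:9]` has an aldehyde group on C7, and C9 is its methylene end. In the product `C[C@H:1]1[CH:3]=[CH:5][CH2:2][C@@H:7](C=O)[CH2:9]1` a ring of six carbons has closed. Two new bonds do that: C2-C7 forms and C1-C9 forms. Within the diene, C2-C5 drops to a single bond and C3-C1 drops to a single bond, while C5-C3 rises to a double bond. In the alkene partner, C7-C9 drops to a single bond. So the methyl-bearing carbon is joined to the methylene end of the alkene, and the aldehyde-bearing carbon to the methylene end of the diene. At the saddle point the reacting atoms form a ring of six atoms, the diene is s-cis, and the approach is exo.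

How high is the climb to that saddle point? And does one saddle point give one number? Before any energy we need a convention: the level is ωB97M-V/def2-TZVP//B3LYP-D3(BJ)/def2-SVP in the gas phase and the energies are given in electronic energy, unless something else is named; a barrier is counted from the separated molecules. Under that convention the climb comes out as a 22.3 kcal/mol barrier in electronic energy above the separated molecules at ωB97M-V/def2-TZVP//B3LYP-D3(BJ)/def2-SVP in the gas phase.

Now keep the structures as they are and change only the method that evaluates them: on the geometries optimised at B3LYP-D3(BJ)/def2-SVP, the saddle point's and those of the minima on both sides, the barrier in electronic energy above the separated molecules in the gas phase comes to 15.0 kcal/mol at B3LYP-D3(BJ)/def2-SVP, 19.2 kcal/mol at B3LYP-D3(BJ)/def2-TZVP, 21.0 kcal/mol at M06-2X/def2-TZVP, 13.2 kcal/mol at PBE0-D3(BJ)/def2-SVP and 22.3 kcal/mol at ωB97M-V/def2-TZVP.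

What does each change amount to against the method that produced the geometries? Taking the bigger basis with the same functional, set against B3LYP-D3(BJ)/def2-SVP, B3LYP-D3(BJ)/def2-TZVP//B3LYP-D3(BJ)/def2-SVP raises the barrier, counted from the separated molecules, by 4.2 kcal/mol, both in electronic energy in the gas phase. With another functional, set against B3LYP-D3(BJ)/def2-SVP, M06-2X/def2-TZVP//B3LYP-D3(BJ)/def2-SVP raises the barrier, counted from the separated molecules, by 6.0 kcal/mol, both in electronic energy in the gas phase. For the remaining one, set against B3LYP-D3(BJ)/def2-SVP, PBE0-D3(BJ)/def2-SVP//B3LYP-D3(BJ)/def2-SVP lowers the barrier, counted from the separated molecules, by 1.7 kcal/mol, both in electronic energy in the gas phase.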